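Question: which bonds change in `Fc1ccccc1[C:10]([CH:2]=[C:1]=[O:7])=[O:6].CO[C:3]#[CH:4]>>CO[c:3]1[o:6][c:10](-c2ccccc2F)[cH:2][c:1](=[O:7])[cH:4]1`, what sits at the reacting atoms, and where does the barrier of this step stand among those of its class?

Two bonds have to be made, O6-C3 and C1-C4, and none has to be broken outright. The step drawn here, read from left to right, is a [4+2] cycloaddition of an alpha-oxoketene with an alkyne to a 4H-pyran-4-one.

The oxoketene is `Fc1ccccc1[C:10]([CH:2]=[C:1]=[O:7])=[O:6]`. Its ketene unit runs from O7 through C1 to C2. C2 bears one hydrogen and is joined to the ketone carbon C10, which holds the carbonyl oxygen O6 and an aryl ring. That ring carries a fluorine ortho to its bond to C10. The alkyne is `CO[C:3]#[CH:4]`, a terminal alkyne: C3 bears a methoxy group and C4 bears one hydrogen. Of the four atoms that take up the new bonds, O6 is a ketone oxygen, C1 is a ketene carbon with two bonded neighbours, C3 is an alkyne carbon with oxygen on it, and C4 is an alkyne carbon with hydrogen on it.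

The product, `CO[c:3]1[o:6][c:10](-c2ccccc2F)[cH:2][c:1](=[O:7])[cH:4]1`, has a six-membered ring with one ring oxygen. O6 lies between C3 and C10 in this ring, and C1, with O7 on it, lies between C2 and C4. O6-C10 drops to a single bond, C10-C2 rises to a double bond, and C2-C1 drops to a single bond. C3-C4, a triple bond in the alkyne, is drawn as a double bond in the product.

A solvent model enters by single points alone, on the geometries optimised in the gas phase; every barrier is taken from the separated molecules; one level serves throughout, B3LYP-D3(BJ)/def2-SVP, and the energies are electronic. This step has a barrier of 3.8 kcal/mol in the gas phase and one of 5.8 kcal/mol in a conductor-like polarizable continuum model of acetonitrile, and the shift is +2.0 kcal/mol. Across the 277 steps counted in this class, a median shift of +2.6 kcal/mol is found, and a span of +1.4 kcal/mol to +3.3 kcal/mol for eight of ten; this step, itself counted, lies within that span. Where a further step of this class comes in, add 2.6 kcal/mol to the value in the gas phase, and the result estimates that step's barrier in the conductor-like model of acetonitrile; the margin on that is 1.2 kcal/mol, the span's greatest distance from the median; the margin speaks of the shift alone and leaves open whether the continuum model is right. Carried out on this step, the rule gives 3.8 kcal/mol plus 2.6 kcal/mol, that is 6.4 kcal/mol, beside 5.8 kcal/mol computed in the conductor-like model of acetonitrile; the two lie 0.6 kcal/mol apart, inside the margin; without the 2.6 kcal/mol of the rule the gap is 2.0 kcal/mol.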